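`C[CH-:8][NH+:6]=[CH2:4].C=[C-:2][CH:5]=[NH2+]`

How would you reason out this ring closure from the structures alone, and how close would that reasoning come to the calculation?

The forecaster's first thought was that the three atoms C8, N6 and C4 of one molecule would add across C2 and C5 of the other and close a five-membered ring in a single concerted event. Partner A is `[CH2:4]=[NH+:6][CH-:8]C`, which bears C4, N6 and C8, and partner B is `C=[C-:2][CH:5]=[NH2+]`, which bears C2 and C5. Let us follow that reasoning through, one step at a time.

The forecaster reasoned that C5 beside the positively charged nitrogen would be the electrophilic end of partner B. It judged the unsubstituted C4 to be the more accessible end of partner A. The forecaster concluded that these two carbons should be the natural match. It reasoned that C8 and C2 would bring two electron-rich carbons together and that this pairing would lag. The distance C5-C4 should therefore be clearly the shorter one at the transition state, and C8-C2 should be the longer one. With one bond well ahead of the other, the transition state should sit near the middle of the path. For the energy, the forecaster expected charge complementarity to keep the barrier from the preformed complex down. It also thought that the two partners would give up some electrostatic stabilization as they rearrange, and it reasoned its way to a figure for the barrier from those two effects.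

Now let us open the calculation, beginning with the geometry. At the transition state the reacting atoms form a ring of five atoms. Take the bond on the side that carries the methyl group: the optimised structure has a C8-C2 distance of 2.38 Å at the transition state. The forecast of 2.60 Å for C8-C2 is 0.22 Å longer than the calculated value. Across the ring, the same structure has a C5-C4 distance of 2.66 Å. The forecast of 2.15 Å for C5-C4 is 0.51 Å shorter than the calculated value. Putting the pair side by side, C5-C4 at the transition state, 2.66 Å, is longer than C8-C2, 2.38 Å. For scale, the calculation has a C8-C2 distance of 1.52 Å at the product end of the path and a C5-C4 distance of 1.57 Å.

Lengths tell only part of the tale, and bonding comes next. Charges are IAO charges and bond orders are Wiberg bond orders in the IAO basis, at B3LYP-D3(BJ)/def2-SVP. By that measure the transition state carries C8-C2 with a bond order of 0.23 at the transition state and C5-C4 with a bond order of 0.20. The three existing bonds show C8-N6 with a bond order of 1.34, C5-C2 with a bond order of 1.60 and C4-N6 with a bond order of 1.30. C8-C2 has covered 23% of the way to its product bond order, and C5-C4 has covered 21% of the way to its product bond order. The two forming bonds have made 22% of their change in bond order on average. The blind forecast that the transition state would be central does not hold: this is an early transition state. Two further points concern the way the bonds move. Along the path the bonds change in one stage, with a synchronicity of 0.94 at the transition state.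

As for charge, partner A has given up 0.07 e of charge at the transition state, and partner B has taken up 0.07 e of charge at the transition state. Turning to the orbitals, the gap from the HOMO of partner A to the LUMO of partner B at B3LYP-D3(BJ)/def2-SVP, 4.2 eV, is smaller than the gap from the HOMO of partner B to the LUMO of partner A at B3LYP-D3(BJ)/def2-SVP, 5.8 eV.

Now we are ready for energies. Unless something else is named, an energy here is an electronic energy at ωB97M-V/def2-TZVP on geometries from B3LYP-D3(BJ)/def2-SVP in the gas phase, and a barrier is counted from the complex of the two partners. The step as a whole comes to a reaction energy of -79.1 kcal/mol in electronic energy between the minima at the two ends of the path at ωB97M-V/def2-TZVP//B3LYP-D3(BJ)/def2-SVP in the gas phase. How is the climb built up? The electronic distortion energy of partner A at B3LYP-D3(BJ)/def2-SVP in the gas phase, 9.0 kcal/mol, is larger than that of partner B, 5.7 kcal/mol. The 9.0 kcal/mol of electronic energy to distort partner A, the 5.7 kcal/mol of electronic energy to distort partner B and the electronic interaction energy of -11.2 kcal/mol between them add up to the barrier of 3.5 kcal/mol in electronic energy above the separated molecules at B3LYP-D3(BJ)/def2-SVP in the gas phase. For the step itself, the climb comes out as a barrier of 7.2 kcal/mol in electronic energy above the complex of the two partners at ωB97M-V/def2-TZVP//B3LYP-D3(BJ)/def2-SVP in the gas phase. The blind forecast of 10.0 kcal/mol for the barrier in electronic energy above the complex of the two partners at ωB97M-V/def2-TZVP//B3LYP-D3(BJ)/def2-SVP in the gas phase lies 2.8 kcal/mol over the calculated value.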